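Which groups sit on the reacting atoms? In the reaction as drawn, `[CH:8]#[N+:9][NH-:1].O=[N+]([O-])/[CH:7]=[CH:4]/C1CC1>>O=[N+]([O-])[C@@H:7]1[CH:8]=[N:9][NH:1][C@H:4]1C1CC1`, C7 carries a nitro group and C4 a cyclopropyl group, while C8 and N1 each carry one hydrogen.

The step drawn here, read from left to right, is a 1,3-dipolar cycloaddition of a nitrile imine to an alkene.

What is each molecule? On the left stands a chain of three atoms, C8, N9 and N1. C8 is triple-bonded to N9, which bears a positive formal charge, and N1 bears a negative one. Beside it stands the alkene with its double bond C7-C4, drawn with the nitro and cyclopropyl groups trans to each other. On the right stands a single molecule, whose five-membered ring runs C7, C8, N9, N1, C4 and holds two neighbouring nitrogens.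

Which bonds are new? Two bonds form: C8-C7 and N1-C4.

Which bonds are gone? C7-C4 drops to a single bond. C8-N9, a triple bond on the left, stands as a double bond in the ring. The formal charges on N9 and N1 are absent on the right.

What do C7 and C4 hold on the product side? C7 holds the nitro group, one hydrogen, C8 and C4. C4 holds the cyclopropyl group, one hydrogen, N1 and C7. Each is drawn as a stereocentre.

Each reaction energy is taken between the separate, relaxed molecules of the two sides; electronic energies in the gas phase are used throughout; only the level of the energy changes: the geometries are those of B3LYP-D3(BJ)/def2-SVP.

The reaction energy of this step is -61.6 kcal/mol at M06-2X/def2-TZVP, -65.5 kcal/mol at ωB97M-V/def2-TZVP; that is a shift of -3.9 kcal/mol.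

In this class, with 323 steps counted, shifts run from -4.1 kcal/mol to -2.9 kcal/mol in eight cases of ten, with a median of -3.4 kcal/mol; this step is among those counted and lies inside that span.

For a further step of this class, take 3.4 kcal/mol off the value at M06-2X/def2-TZVP, and the result estimates its reaction energy at ωB97M-V/def2-TZVP, with a margin of 0.7 kcal/mol, as far as that span reaches from the median; it is the shift's spread that the margin measures: how near either level comes to the true value is another matter.

On this step: -61.6 kcal/mol less 3.4 kcal/mol gives -65.0 kcal/mol; the value computed at ωB97M-V/def2-TZVP is -65.5 kcal/mol; the difference, 0.5 kcal/mol, is inside the margin.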